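Student: How high is the barrier for `[N:5]1(C[C@H](O)[C@@]23C(C)(C)[C@H](CC3)CC2=O)CCC(C)CC1.c1(ccc(cc1)[CH2:1][Br:8])F>>CC1(C)[C@@H]2CC[C@@]1([C@@H](O)C[N@+:5]1([CH2:1]c3ccc(F)cc3)CC[C@@H](C)CC1)C(=O)C2.[Br-:8]`, and how long are N5-C1 and C1-Br8 at the saddle?

Tutor: On seeing these structures, the forecaster reasoned that two neutral molecules would become an ammonium cation and a bromide anion. The forecaster argued that the transition state would have to pay for separating those charges. It reasoned that attraction between the emerging partners would favour a late, tight, strongly polarised structure. The forecaster expected the benzylic carbon C1 to help, since the ring could delocalise charge there. It also expected bromide to be a good leaving group. The forecaster judged that the branched side chain on N5 would cost some energy near C1. The forecaster thought the hydroxyl group near N5 would be a real asset, because it could fold toward the departing bromide. It expected that contact to lower the electronic barrier noticeably. The forecaster reasoned that bringing two molecules together would add free energy to the electronic climb, and that freezing the side chain in that contact would add more. For the geometry, the forecaster pictured C1-Br8 as stretched and N5-C1 as somewhat longer than its final length.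

Now look at the drawing itself. The substrate carries a six-membered ring holding one nitrogen, and the fluorobenzyl bromide carries its bromine on a methylene group. In the product, N5 bears four carbon substituents and a positive formal charge, and bromide stands alone as an anion.

As drawn, the step is a substitution of halide by a tertiary amine.

The origin of both energies and geometries is OrbMol v2, which is a neural network potential.

Barriers start from the isolated molecules, as gas-phase free energy (low modes treated after Grimme, at 298 K and 1 atm), unless noted.

This step has a barrier of 29.0 kcal/mol. The blind guess of 24.0 kcal/mol for the barrier turned out 5.0 kcal/mol too low. The path began from one initial conformer.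

Now to the saddle point. Bond orders (Wiberg) and charges were taken from GFN2-xTB. The picture there carries an N5-C1 bond order of 0.34 in the transition state beside a C1-Br8 bond order of 0.45. The three reacting atoms make an angle N5-C1-Br8 of 158° at the transition state.

Next come the lengths. C1-Br8 breaks in this step. The calculation sets C1-Br8 at 1.97 Å at the reactant end of the path beside a C1-Br8 length of 2.57 Å at the saddle point. The forecast of 2.50 Å for C1-Br8 turned out 0.07 Å too short.

N5-C1 is the new bond. Here the optimised structures have an N5-C1 separation of 1.53 Å at the path's end and N5-C1 at 2.03 Å at the saddle point. The forecast of 2.10 Å for N5-C1 ended up 0.07 Å too long. The potential aims to copy ωB97M-V/def2-TZVPD.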